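`Br[C:2]#[N+:4][O-:5].C/[N:8]=[CH:6]/c1cccc(OC(F)(F)F)c1`

Student: What does replacing the hydrogen on C2 by bromine do to this ring closure?

Tutor: Start with the drawings, and read them atom by atom. The bromo member is `Br[C:2]#[N+:4][O-:5].C/[N:8]=[CH:6]/c1cccc(OC(F)(F)F)c1>>C[N:8]1[C:2](Br)=[N:4][O:5][C@@H:6]1c1cccc(OC(F)(F)F)c1`, and the hydrogen member is `[CH:2]#[N+:4][O-:5].C/[N:8]=[CH:6]/c1cccc(OC(F)(F)F)c1>>C[N:8]1[CH:2]=[N:4][O:5][C@@H:6]1c1cccc(OC(F)(F)F)c1`. In each, C2, N4 and O5 make up a chain of three atoms, with N4 in the middle, carrying no group of its own. The partner has a methyl group on N8, and C6 bears a hydrogen and an aryl ring with a trifluoromethoxy group on it. All of that partner is common to both members. The one thing that varies is the group on C2.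

Two bonds form, C2-N8 and O5-C6, while C2-N4 drops from a triple to a double bond and N8-C6 drops to a single bond. The product has a five-membered ring made of N8, C2, N4, O5 and C6. The varied group therefore sits directly on an atom that gains a bond, and its neighbour N4 stays out of the new bonds to the partner.

That leaves three questions open. How high is the barrier with each group? Does the transition state look different at the reacting atoms? Where does each step end?

Take the barrier now. Energies are given in electronic energy at ωB97M-V/def2-TZVP//B3LYP-D3(BJ)/def2-SVP in the gas phase and a barrier is counted from the separated molecules, unless something else is named. In the calculation, from the hydrogen member to the bromo member the barrier in electronic energy above the separated molecules at ωB97M-V/def2-TZVP//B3LYP-D3(BJ)/def2-SVP in the gas phase goes down by 5.2 kcal/mol, from 12.7 kcal/mol to 7.5 kcal/mol.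

Next come the transition states, and here by bond order is meant the Wiberg bond order in the IAO basis, by charge the IAO charge, at B3LYP-D3(BJ)/def2-SVP. The group stands on C2. The bond to ask about next is C2-N8, and then O5-C6: how far has each of them come? In the calculation, at the transition state of the hydrogen member, O5-C6 is less advanced than C2-N8. Now set the two members side by side: the two members are about the same in the mean share of their change in bond order that the two forming bonds have made, the charge on C2, the charge on O5, the charge on N8, the charge on C6 and the synchronicity, all at the transition state. As for the place on the path, the transition state is early in both members.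

Where does the step end? Both products carry the same new ring, and they differ in the group on C2. Here the reaction energy in electronic energy between the separate, relaxed molecules of the two sides at ωB97M-V/def2-TZVP//B3LYP-D3(BJ)/def2-SVP in the gas phase for the hydrogen member, -41.7 kcal/mol, is higher than that for the bromo member, -50.1 kcal/mol.

Now set one further pair of barriers beside the first: the barrier in electronic energy above the separated molecules at B3LYP-D3(BJ)/def2-SVP in the gas phase for the hydrogen member, 8.2 kcal/mol, is higher than that for the bromo member, 2.9 kcal/mol.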